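`c1cc(-c2c(n3CCSc3n2)-c2[c:5]c(N(C(=O)c3ccccc3)C[CH:4]=[CH2:1])ncc2)ccc1F`

The bonds to check are C4-C5 and C1-C4, and the drawing has to be read for them: `c1cc(-c2c(n3CCSc3n2)-c2[c:5]c(N(C(=O)c3ccccc3)C[CH:4]=[CH2:1])ncc2)ccc1F>>c1cc(F)ccc1-c1nc2SCCn2c1-c1ccnc2[c:5]1[C@@H:4]([CH2:1])CN2C(c1ccccc1)=O`. On the left, C5 is the radical carbon of the pyridine ring, and C4 and C1 share the double bond of the allyl group. On the right, C4-C5 is a new bond, C1-C4 drops to a single bond, and the radical sits on C1, a methylene end. Nothing is drawn as breaking. In kind, the step is an attack of an aryl radical on an allyl group that makes a five-membered ring.

What sits beside the reacting atoms? C5 lies between two ring carbons: one bears the amide nitrogen, the other the fused bicycle with its fluorophenyl group. That nitrogen carries the benzoyl group and, through one methylene, C4, so a ring closes.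

What has to be known next is the geometry of the saddle point. How far apart are C4 and C5 there, and how long is C1-C4? The transition state has C4-C5 at 2.30 Å at the transition state and a C1-C4 distance of 1.35 Å in the transition state. What are those lengths to be read against? The reactant has C1-C4 measuring 1.33 Å at the path's start. The product has C4-C5 measuring 1.52 Å at the path's product end and a C1-C4 distance of 1.48 Å at the product end.

Before any energy is accepted, what does it rest on? A neural network potential named OrbMol v2 produced structures and energies. For the energies, the measure is gas-phase electronic energy, from the starting minimum. How high does the barrier lie, then? The step has a 1.6 kcal/mol barrier. And where does the step come out? The calculation gives a -35.1 kcal/mol reaction energy between the path's two minima. The path started from one starting conformer. The potential was built to copy ωB97M-V with def2-TZVPD.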